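`O=[CH:5][NH:8][CH2:6][OH:4]`

C5-O4 has to form. N8-C5 and C6-O4 have to break. You read that off this reaction: `O=[CH:5][NH:8][CH2:6][OH:4]>>[NH:8]=[CH2:6].O=[CH:5][OH:4]`. Its class: steps of two public data sets, computed anew, in which bonds between the same elements form, break and change their order in the same pattern.

What do you have on the left? One molecule, a formamide whose nitrogen carries a hydroxymethyl group. Walk along its chain with me. C5 is the formyl carbon: it bears one hydrogen, a double bond to an oxygen that has no label, and a single bond to N8. N8 bears one hydrogen and links C5 to C6. C6 is a methylene carbon with two hydrogens, bonded to N8 and to O4. O4 is the hydroxyl oxygen, and it bears one hydrogen.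

Which bonds change, and how? C5-O4 forms, and it joins two atoms that stand three bonds apart in the drawn chain. N8-C5 breaks. C6-O4 breaks. C6-N8 rises to a double bond. Does any hydrogen change its atom? As drawn, none does: the hydrogen on N8 and the hydrogen on O4 stay where they are, and the unlabelled oxygen stays on C5.

What is new on the right? There are two molecules now. One is methanimine, with its new double bond between C6 and N8. The other is formic acid, in which the new bond to O4 gives C5 a hydroxyl group beside its doubly bonded oxygen and its hydrogen.

Between the two ends lies the saddle point, and there the reacting atoms C5, O4, C6 and N8 form a ring of four atoms.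

Electronic energies in the gas phase, barriers from the minimum at the reactant end of the path; both levels on geometries from B3LYP-D3(BJ)/def2-SVP. The barrier of this step: 68.5 kcal/mol at M06-2X/def2-TZVP; 65.3 kcal/mol at ωB97M-V/def2-TZVP; the move, -3.2 kcal/mol. That move has a median of -3.2 kcal/mol in its class (143 steps computed alike) and runs from -3.8 kcal/mol to -2.0 kcal/mol in eight of ten: this step lies inside that span. In eight of ten or more of these steps the class's median, added to the barrier at M06-2X/def2-TZVP, gave the barrier at ωB97M-V/def2-TZVP to within 1.2 kcal/mol: on a next step of the class computed alike allow for that much. For this step too the sum came within the allowance: 65.3 kcal/mol, 0.0 kcal/mol from its barrier at ωB97M-V/def2-TZVP; with nothing added the two barriers lie 3.2 kcal/mol apart; this step is itself among the 143 steps counted.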